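`F[C:8]1=[CH:4][CH:3]=[CH:9][C@H:1]1[SiH3:6]>>F[C:8]1([SiH3:6])[CH:4]=[CH:3][CH:9]=[CH:1]1`

`Brc1ccc([C:8]2=[CH:4][CH:3]=[CH:9][C@@H:1]2[SiH3:6])cc1>>Brc1ccc([C:8]2([SiH3:6])[CH:1]=[CH:9][CH:3]=[CH:4]2)cc1`

One class holds both reactions shown: taken from left to right as drawn, either one is a [1,5]-sigmatropic shift of a silyl group around a cyclopentadiene ring.

Both the fluoro member and the 4-bromophenyl member keep a five-membered carbon ring, made up of C1, C9, C3, C4 and C8, and one silyl group attached to it through Si6. On the left-hand side of each reaction, Si6 is bonded to C1, and the ring has its double bonds at C8-C4 and C3-C9. On the right-hand side, Si6 is bonded to C8, the ring neighbour of C1. The bond Si6-C8 is new on that side, and Si6-C1 is gone. In the ring, C1-C9 and C4-C3 rise to double bonds, while C8-C4 and C3-C9 drop to single bonds. The one group that is changed stands on C8: a fluorine atom in the fluoro member, and a benzene ring bearing bromine at the position opposite its link to C8 in the 4-bromophenyl member. On the left-hand side this group sits on an atom whose bonds change, next to C1, the atom that holds Si6. On the right-hand side it sits on that same atom, C8, which now also holds Si6.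

Either member's reaction energy is a difference between the reactant and the product, each at its lowest located minimum: right-hand side less left-hand side; the four numbers rest on the structures optimised in the gas phase; the level B3LYP-D3(BJ)/def2-SVP and electronic energy are common to the four reaction energies; reaction energies are ranked with their signs, the more negative being the lower, and not ranked at 1.0 kcal/mol or less apart.

In the gas phase the reaction energy of the fluoro member is 9.3 kcal/mol and that of the 4-bromophenyl member 7.7 kcal/mol: the 4-bromophenyl member is lower in reaction energy by 1.6 kcal/mol.

In a conductor-like polarizable continuum model of toluene, 9.2 kcal/mol is computed as the reaction energy of the fluoro member, 7.9 kcal/mol as that of the 4-bromophenyl member; the difference comes to 1.3 kcal/mol, and the lower value belongs to the 4-bromophenyl member.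

The difference, the 4-bromophenyl member's reaction energy less the fluoro member's, is itself a reaction energy: that of a formal exchange, the 4-bromophenyl member's reaction run forwards and the fluoro member's run backwards.

The step from the gas phase to the conductor-like model of toluene changes the reaction energy of the fluoro member by -0.1 kcal/mol and that of the 4-bromophenyl member by +0.2 kcal/mol; the difference between the two changes by 0.3 kcal/mol, from -1.6 kcal/mol to -1.3 kcal/mol.

For this class the count runs over 127 pairs, which draw on 106 reactions: by size, reaction energies shift by 0.1 kcal/mol in the median and differences change by 0.2 kcal/mol; eight in ten differences change by no more than 0.3 kcal/mol; a lower member can be named in the gas phase in 108 pairs: in the conductor-like model of toluene the same member is lower in 105, the other in none, and the call is too close in 3; this pair was itself counted.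

If the pair is a new one of this class, carry the difference in the gas phase over unchanged; eight times out of ten the difference in the conductor-like model of toluene lies within 0.3 kcal/mol of that; the lower member stays the lower in 105 of 108 pairs that can be ranked; single reaction energies are shifted no more than differences in this class: 0.1 kcal/mol against 0.2 kcal/mol in the median; whether the continuum model is right in itself, these counts do not say.

Held against that rule, this pair's difference changes by 0.3 kcal/mol, within the rule's 0.3 kcal/mol; in the gas phase as in the conductor-like model of toluene, the lower reaction energy belongs to the 4-bromophenyl member.

How often such an estimate holds was counted on some computed cases of the class; for further cases it may hold less often.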